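`C[c:3]1[n:9][n:6][cH:10][n:4][n:7]1.NC(=O)[CH:8]=[CH2:2]>>C[C@@:3]12[N:9]=[N:6][C@@H:10]([N:4]=[N:7]1)[CH2:2][C@H:8]2C(N)=O`

`C[c:3]1[n:9][n:6][cH:10][n:4][n:7]1.[CH2:8]=[CH2:2]>>C[C@@:3]12[N:9]=[N:6][C@@H:10]([N:4]=[N:7]1)[CH2:2][CH2:8]2`

One class holds both reactions shown: taken from left to right as drawn, either one is a Diels-Alder reaction of an azine with an alkene or allene.

One change separates the two: the carbamoyl member has a carbamoyl group on C8, and the hydrogen member has a hydrogen there. The left-hand side of each holds the same azine, a ring running C3, N9, N6, C10, N4, N7, with a methyl group on C3 and a hydrogen on C10. Its partner is an alkene with the double bond C8-C2. In the carbamoyl member, C8 bears the carbamoyl group and C2 is a methylene end; in the hydrogen member, both C8 and C2 are methylene ends.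

The right-hand side of each is one bicyclic molecule. C3 and C10 are its bridgeheads, joined by three bridges of two atoms each: N9-N6, N7-N4 and C8-C2. Two bonds form, C3-C8 and C10-C2. C8-C2 drops to a single bond. In the azine ring, C3-N7, C3-N9, N4-C10 and N6-C10 drop to single bonds, while N7-N4 and N9-N6 rise to double bonds.

The carbamoyl group sits directly on C8 on both sides, on an atom whose bonds change. On the right-hand side, that places it next to C3 and C2. The hydrogen member has its hydrogen in this position.

Structures are not part of the comparison: reactants and products are those of B3LYP-D3(BJ)/def2-SVP, and so are the harmonic frequencies; lower means further towards the negative; at 1.0 kcal/mol or less apart, two reaction energies are too close to call; both reaction energies are defined alike: the difference between the separate, relaxed molecules of the two sides, with the left-hand side subtracted; the level B3LYP-D3(BJ)/def2-SVP and the gas phase are common to the four reaction energies; in the free energies the temperature is 298.15 K and each molecule is an ideal gas at 1 atm; both reactions join two molecules into one; the entropy lost with the free motion of two molecules enters only the free energy, with a plus sign.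

The carbamoyl member's reaction energy in electronic energy amounts to -22.9 kcal/mol, the hydrogen member's to -24.9 kcal/mol; the difference comes to 2.0 kcal/mol, and the lower value belongs to the hydrogen member.

Taken in free energy, the reaction energy is -3.3 kcal/mol in the carbamoyl member's case and -6.1 kcal/mol in the hydrogen member's: a difference of 2.8 kcal/mol, and the hydrogen member lies lower.

The difference, the hydrogen member's reaction energy less the carbamoyl member's, is what a formal exchange would cost or give: the hydrogen member's reaction forwards together with the carbamoyl member's backwards.

Between electronic energy and free energy the shifts in reaction energy are +19.6 kcal/mol for the carbamoyl member, +18.8 kcal/mol for the hydrogen member; the difference between the two changes by 0.8 kcal/mol, from -2.0 kcal/mol to -2.8 kcal/mol.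

For 319 counted pairs from 277 reactions of the class, signs aside, the median is 18.9 kcal/mol for a reaction energy's shift and 0.6 kcal/mol for a difference's change, and 1.1 kcal/mol bounds the change in eight pairs out of ten; a lower member can be named in electronic energy in 233 pairs: in free energy the same member is lower in 213, the other in none, and the call is too close in 20; this pair was itself counted for the class.

For a pair of the class that was not counted, the difference in electronic energy is kept as the estimate in free energy, with 1.1 kcal/mol either way covering eight cases out of ten; the lower member stays the lower in 213 of 233 pairs that can be ranked; a difference changes by 0.6 kcal/mol in the median, a reaction energy on its own shifts by 18.9 kcal/mol: at least twice as much; the accuracy of the harmonic treatment is not what these counts test.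

In this pair the difference changes by 0.8 kcal/mol, within the rule's 1.1 kcal/mol; and the hydrogen member keeps the lower reaction energy from electronic energy to free energy.

How often such an estimate holds was counted on some computed cases of the class; for further cases it may hold less often.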